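`O=c1o[cH:8][cH:3][cH:1][cH:4]1.c1coc([C:5]#[CH:9])c1>>O=C1O[C@H:8]2[CH:3]=[CH:1][C@@H:4]1[CH:9]=[C:5]2c1ccco1`

`O=c1o[cH:8][cH:3][cH:1][cH:4]1.[CH:9]#[CH:5]>>O=C1O[C@H:8]2[CH:3]=[CH:1][C@@H:4]1[CH:9]=[CH:5]2`

As drawn, from left to right, either reaction is a Diels-Alder reaction of a 2-pyrone with an alkyne.

Both reactions start from the same pyrone, a six-membered ring of five carbons and one oxygen. The carbon next to that oxygen carries the carbonyl, making the ring a cyclic ester. The other four ring carbons run C8, C3, C1, C4 and make up the diene: C8 stands on the ring oxygen, C4 on the carbonyl carbon. Each alkyne brings the triple bond C9-C5, and C9 carries a hydrogen in both. In both reactions two bonds form, C4-C9 and C8-C5, and no bond breaks. Inside the pyrone, C3-C8 and C4-C1 drop to single bonds and C1-C3 rises to a double bond, while C9-C5 drops to a double bond.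

The one change is the group on C5. In the 2-furyl member, C5 carries a furan ring, joined through the ring carbon next to the furan oxygen. In the hydrogen member, C5 carries a hydrogen and the alkyne is acetylene. The group sits directly on an atom that takes a new bond, C8-C5, and next to C9. Both products are bridged bicycles with C8 and C4 as bridgeheads, linked by the ester unit, by C1-C3 and by C9-C5.

The numbers compared are barriers at B3LYP-D3(BJ)/def2-SVP in the gas phase; the geometries come from B3LYP-D3(BJ)/def2-SVP for both kinds of energy, the harmonic frequencies from the same level; a barrier means, for both members, the height above the separated molecules; no lower barrier is named where the two lie within 1.0 kcal/mol; zero-point-corrected means that the zero-point energy of the harmonic vibrations is added to the electronic energy.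

In electronic energy the calculation gives 17.5 kcal/mol for the 2-furyl member and 19.6 kcal/mol for the hydrogen member; the gap is 2.1 kcal/mol, and the lower barrier is the 2-furyl member's.

For the 2-furyl member the barrier in the zero-point-corrected energy is 18.3 kcal/mol, for the hydrogen member it is 20.7 kcal/mol; the gap is 2.4 kcal/mol, and the lower barrier is the 2-furyl member's.

Between electronic energy and the zero-point-corrected energy the two barriers move by +0.8 kcal/mol (the 2-furyl member) and +1.1 kcal/mol (the hydrogen member); the gap between the two, counted as the hydrogen member's barrier less the 2-furyl member's, changes from +2.1 kcal/mol to +2.4 kcal/mol, by 0.3 kcal/mol.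

Taking the counted pairs of the class together, 533 pairs of 315 reactions, 0.7 kcal/mol is the median size of a barrier's move and 0.2 kcal/mol that of a gap's; eight of ten gaps move by 0.3 kcal/mol or less; of the 344 pairs whose gap is called in electronic energy, the order is kept in the zero-point-corrected energy by 336, turned round by none and too close to call for 8; the count holds this pair too.

Should a further pair of this class come up, the gap in electronic energy carries over to the zero-point-corrected energy as it is, within 0.3 kcal/mol in eight cases of ten; against a gap's 0.2 kcal/mol, a barrier's own median move is 0.7 kcal/mol: twice as much or more; the 0.3 kcal/mol comes from the spread of the gaps' moves and holds nothing of the error of the harmonic treatment.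

The gap of this pair moves by 0.3 kcal/mol, which lies within the 0.3 kcal/mol of eight in ten; and the order stands: the lower barrier is the 2-furyl member's in electronic energy and in the zero-point-corrected energy.

How often such an estimate holds was counted on some computed cases of the class; for further cases it may hold less often.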